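Exam question: what is "the barrier" of the step below, and which numbers can stand for it?

The answer starts from the structures, drawn as `c1csc([C:3]#[N+:1][O-:9])c1.C/[CH:5]=[CH:2]\Br>>C[C@H:5]1[C:3](c2cccs2)=[N:1][O:9][C@H:2]1Br`. In the left-hand partner, C3 carries the thiophene ring and is bonded to N1, and N1 carries O9; the formal charges are positive on N1 and negative on O9. C3-N1 is drawn as a triple bond here and as a double bond in the product. In the other partner, C5 and C2 are joined by a double bond, C5 bears the methyl group and C2 bears the bromine. The product holds a new ring of five atoms. Its members, in order around the ring, are C3, N1, O9, C2 and C5, and the thiophene ring, the methyl group and the bromine stay on their carbons. Two bonds form, C3-C5 and O9-C2, and C5-C2 drops to a single bond.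

As drawn, from left to right, this step is a 1,3-dipolar cycloaddition of a nitrile oxide to an alkene.

Three questions are open. From which starting point is the barrier counted? What happens to its value when the level of theory changes on the same geometries? What happens when a continuum medium replaces the gas phase?

Here the level is ωB97M-V/def2-TZVP//B3LYP-D3(BJ)/def2-SVP in the gas phase, energies are told in electronic energy and a barrier is measured from the separated molecules, save where something else is named. For the saddle point of this step, the calculation gives a barrier of 15.7 kcal/mol above the separated molecules, in electronic energy at ωB97M-V/def2-TZVP//B3LYP-D3(BJ)/def2-SVP in the gas phase.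

The minimum at the reactant end of the path offers a second starting point. From there the step has a barrier of 21.0 kcal/mol above the complex of the two partners, in electronic energy at ωB97M-V/def2-TZVP//B3LYP-D3(BJ)/def2-SVP in the gas phase. How far apart do the two zeros lie?

Counted from the complex of the two partners the barrier in electronic energy at B3LYP-D3(BJ)/def2-SVP in the gas phase is 7.1 kcal/mol higher than counted from the separated molecules. The depth of the complex is no sharp number here: in a double-zeta basis close partners borrow each other's basis functions, and that lowers both the complex and the transition state by a few kcal/mol against the separated molecules.

The next question concerns the energy method applied to the same structures. On the geometries optimised at B3LYP-D3(BJ)/def2-SVP, the saddle point's and those of the minima on both sides, the barrier in electronic energy above the separated molecules in the gas phase comes to 11.7 kcal/mol at B3LYP-D3(BJ)/def2-SVP, 9.6 kcal/mol at B3LYP-D3(BJ)/6-31G(d), 15.8 kcal/mol at ωB97X-D/def2-SVP and 15.7 kcal/mol at ωB97M-V/def2-TZVP. Taking the two double-zeta comparisons in turn, from B3LYP-D3(BJ)/def2-SVP to B3LYP-D3(BJ)/6-31G(d)//B3LYP-D3(BJ)/def2-SVP the barrier, counted from the separated molecules, falls by 2.1 kcal/mol; both barriers are in electronic energy in the gas phase. For the range-separated functional, from B3LYP-D3(BJ)/def2-SVP to ωB97X-D/def2-SVP//B3LYP-D3(BJ)/def2-SVP the barrier, counted from the separated molecules, rises by 4.1 kcal/mol; both barriers are in electronic energy in the gas phase.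

The last of the three questions remains. The barrier, counted from the separated molecules, moves by 0.7 kcal/mol on the way from the gas phase into a conductor-like polarizable continuum model of acetonitrile, at B3LYP-D3(BJ)/def2-SVP, in electronic energy: the two values count as about the same. The second model of the same solvent gives this result: the barrier, counted from the separated molecules, moves by 0.7 kcal/mol on the way from the gas phase into the SMD (solvation model based on density) continuum model of acetonitrile, at B3LYP-D3(BJ)/def2-SVP, in electronic energy: the two values count as about the same. For the other solvent, the barrier, counted from the separated molecules, moves by 0.4 kcal/mol on the way from the gas phase into a conductor-like polarizable continuum model of toluene, at B3LYP-D3(BJ)/def2-SVP, in electronic energy: the two values count as about the same. With the second model, the barrier, counted from the separated molecules, rises by 1.3 kcal/mol on the way from the gas phase into the SMD (solvation model based on density) continuum model of toluene, at B3LYP-D3(BJ)/def2-SVP, in electronic energy.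

Where does the step lead? The path shows a reaction energy of -36.0 kcal/mol between the minima at the two ends of the path, in electronic energy at B3LYP-D3(BJ)/def2-SVP in the gas phase. The calculation also gives a reaction energy of -45.1 kcal/mol between the minima at the two ends of the path, in electronic energy at ωB97M-V/def2-TZVP//B3LYP-D3(BJ)/def2-SVP in the gas phase.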